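`CO[C:6]1=[C:5](C)[C@H:2]2[C:7](=O)[O:11][C@@H:1]1[C:9](C(F)(F)F)=[CH:10]2>>O=[C:7]=[O:11].CO[c:6]1[cH:1][c:9](C(F)(F)F)[cH:10][cH:2][c:5]1C`

`CO[C:6]1=[C:5](C)[C@@H:2]2[CH:10]=[C:9](C)[C@H:1]1[O:11][C:7]2=O>>CO[c:6]1[cH:1][c:9](C)[cH:10][cH:2][c:5]1C.O=[C:7]=[O:11]`

The two reactions shown share their class: either one, taken from left to right as drawn, is a retro-Diels-Alder loss of carbon dioxide from the bicyclic adduct of a 2-pyrone and an alkyne.

The group on C9 is a trifluoromethyl group in the trifluoromethyl member and a methyl group in the methyl member, and the two structures differ in nothing else. The left-hand side of each reaction is a single bicyclic lactone. Its bridgeheads C1 and C2 are linked by three bridges: one through C6, which bears a methoxy group, and C5, which bears a methyl group; one through C9 and C10; and an ester bridge through O11 and the carbonyl carbon C7. The right-hand side of each reaction is two molecules: carbon dioxide, built from C7, O11 and the carbonyl oxygen, and a benzene ring of C1, C9, C10, C2, C5 and C6. In both members C2-C7 and C1-O11 break. The right-hand side has no bond between atoms that are unbonded on the left-hand side. O11-C7 rises to a double bond in carbon dioxide. C2-C10, C2-C5, C9-C1 and C1-C6 gain double-bond character in the benzene ring, and C10-C9 and C5-C6, drawn double on the left-hand side, are bonds of that ring. Carbon dioxide carries none of the changed group. On the left-hand side the group sits on the alkene carbon C9, next to C1, one end of the broken C1-O11 bond, and C10 lies between C9 and C2. On the right-hand side it sits on C9 of the benzene ring, between C1 and C10.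

A difference of 1.0 kcal/mol or less is too close to call; above that, the lower reaction energy is the more negative or less positive one; for both members the reaction energy is taken between the separate, relaxed molecules of the two sides, right-hand side less left-hand side; what is compared throughout is the electronic reaction energy in the gas phase; the same structures, those optimised at B3LYP-D3(BJ)/def2-SVP, are used at both levels.

Taken at B3LYP/def2-SVP, the reaction energy is -55.8 kcal/mol in the trifluoromethyl member's case and -53.4 kcal/mol in the methyl member's; the two differ by 2.4 kcal/mol, with the trifluoromethyl member the lower.

The reaction energies at B3LYP-D3(BJ)/def2-SVP are -49.9 kcal/mol (the trifluoromethyl member) and -47.9 kcal/mol (the methyl member): the trifluoromethyl member is lower in reaction energy by 2.0 kcal/mol.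

On paper, the methyl member's reaction forwards and the trifluoromethyl member's backwards add up to an exchange, whose energy is the methyl member's reaction energy less the trifluoromethyl member's.

The step from B3LYP/def2-SVP to B3LYP-D3(BJ)/def2-SVP changes the reaction energy of the trifluoromethyl member by +5.9 kcal/mol and that of the methyl member by +5.5 kcal/mol; with its sign, the difference is +2.4 kcal/mol before and +2.0 kcal/mol after the change, 0.4 kcal/mol apart.

Within the class (329 counted pairs from 247 reactions), a pair's difference changes by a median of 0.2 kcal/mol, against 5.8 kcal/mol for a reaction energy alone, both as sizes; in eight pairs out of ten the change is 0.4 kcal/mol or less; a lower member is named at B3LYP/def2-SVP in 251 pairs; at B3LYP-D3(BJ)/def2-SVP that member stays lower in 239, gives way in none, and the call is too close in 12; this pair is one of the pairs counted for the class.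

If a pair is a new one of this class, the difference at B3LYP-D3(BJ)/def2-SVP can be put equal to the one at B3LYP/def2-SVP, a rule that is off by 0.4 kcal/mol or less eight times out of ten; the ranking is kept in 239 of 251 ranked pairs; single reaction energies are shifted at least twice as much, 5.8 kcal/mol against 0.2 kcal/mol in the median; the counts compare one setting with the other and give no verdict on either level.

This pair's own difference changes by 0.4 kcal/mol between the two settings, within the rule's 0.4 kcal/mol; at B3LYP/def2-SVP as at B3LYP-D3(BJ)/def2-SVP, the lower reaction energy belongs to the trifluoromethyl member.

How often such an estimate holds was counted on some computed cases of the class; for further cases it may hold less often.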